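Two paths start from the same pair, `CC[C:7]#[N+:2][CH2-:6]` and `C[Si](C)(C)[C:4]#[CH:9]`, and they differ in which alkyne carbon meets which end of the nitrogen partner. I read the atoms off the drawing. C6 is the methylene end, N2 stands in the middle, and C7 is the other end and carries the ethyl group. In the alkyne, C4 carries the trimethylsilyl group and C9 carries a hydrogen.

I write out one path, the substituted carbon at unsubstituted carbon path: `CC[C:7]#[N+:2][CH2-:6].C[Si](C)(C)[C:4]#[CH:9]>>CC[C:7]1=[N:2][CH2:6][C:4]([Si](C)(C)C)=[CH:9]1`. Here C7-C9 forms and C6-C4 forms. Going round the ring of `CC[C:7]1=[N:2][CH2:6][C:4]([Si](C)(C)C)=[CH:9]1`, I pass C7, N2, C6, C4 and C9, and then I am back at C7. The silyl-bearing C4 sits next to C6.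

Now the substituted carbon at substituted carbon path: `CC[C:7]#[N+:2][CH2-:6].C[Si](C)(C)[C:4]#[CH:9]>>CC[C:7]1=[N:2][CH2:6][CH:9]=[C:4]1[Si](C)(C)C`. Here C7-C4 forms and C6-C9 forms. Going round the ring of `CC[C:7]1=[N:2][CH2:6][CH:9]=[C:4]1[Si](C)(C)C`, I pass C7, N2, C6, C9 and C4. This time the silyl-bearing C4 sits next to C7, the carbon with the ethyl group.

Each product has a ring of five atoms, with one nitrogen in it. In each path C4-C9 is triple in the alkyne and double in the ring, and N2-C7 also goes from triple to double. The two products are isomers, and the whole difference lies in where the silyl group ends up.

I fix my terms now: by bond order is meant the Wiberg bond order in the IAO basis, by charge the IAO charge, at B3LYP-D3(BJ)/def2-SVP. Then I set out what is open. How far have the forming bonds come at each transition state? How high is each barrier? Is there a gap between the two barriers that allows a verdict? How is charge shared among C4, C6, C7 and C9 at each saddle point? Do the two products differ in energy?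

I walk each path to its saddle point. Taking C7-C9 and C6-C4 as a pair, on average the two forming bonds stand at 18% of their change in bond order at the transition state of the substituted carbon at unsubstituted carbon path. Taking C7-C4 and C6-C9 as a pair on the rival path, on average the two forming bonds stand at 20% of their change in bond order at the transition state of the substituted carbon at substituted carbon path.

Now the heights, and I need my convention for them: unless something else is named, barriers are counted from the separated molecules and given in electronic energy, in the gas phase, at ωB97M-V/def2-TZVP//B3LYP-D3(BJ)/def2-SVP. Each path has its barrier, and I put the two next to each other. The barrier in electronic energy above the separated molecules at ωB97M-V/def2-TZVP//B3LYP-D3(BJ)/def2-SVP in the gas phase on the substituted carbon at substituted carbon path, 5.4 kcal/mol, and that on the substituted carbon at unsubstituted carbon path, 6.0 kcal/mol, are about the same. Stated as a gap, the barrier in electronic energy above the separated molecules at ωB97M-V/def2-TZVP//B3LYP-D3(BJ)/def2-SVP in the gas phase of the substituted carbon at unsubstituted carbon path and that of the substituted carbon at substituted carbon path lie 0.6 kcal/mol apart, which counts as about the same. On the verdict, the substituted carbon at substituted carbon path and the substituted carbon at unsubstituted carbon path lie too close to name a winner. I write that down and move on to the saddle points themselves.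

I take one question at a time. How far along are the forming bonds, path against path? The mean share of their change in bond order that the two forming bonds have made at the transition state of the substituted carbon at substituted carbon path, 20%, and that at the transition state of the substituted carbon at unsubstituted carbon path, 18%, are about the same. Where do the saddle points stand on their paths? The transition state is early in both paths. How evenly do the two forming bonds of each path share the work? The synchronicity at the transition state of the substituted carbon at unsubstituted carbon path, 0.90, is larger than that at the transition state of the substituted carbon at substituted carbon path, 0.83.

Next I go through the charges, atom by atom. For the two ends of the nitrogen partner, the calculation has a charge of 0.05 e on C7 at the transition state of the substituted carbon at unsubstituted carbon path and a charge of -0.26 e on C6. The rival path puts a charge of 0.03 e on C7 at the transition state of the substituted carbon at substituted carbon path and a charge of -0.24 e on C6. I turn to the alkyne carbons. There I find a charge of -0.38 e on C4 at the transition state of the substituted carbon at unsubstituted carbon path and a charge of -0.20 e on C9. On the rival path they carry a charge of -0.35 e on C4 at the transition state of the substituted carbon at substituted carbon path and a charge of -0.22 e on C9.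

That leaves the two rings. The reaction energy in electronic energy between the separate, relaxed molecules of the two sides at ωB97M-V/def2-TZVP//B3LYP-D3(BJ)/def2-SVP in the gas phase on the substituted carbon at substituted carbon path, -89.9 kcal/mol, and that on the substituted carbon at unsubstituted carbon path, -90.2 kcal/mol, are about the same. I set one further pair of barriers beside the pair I began with: the barrier in electronic energy above the separated molecules at B3LYP-D3(BJ)/def2-SVP in the gas phase on the substituted carbon at substituted carbon path, 2.4 kcal/mol, and that on the substituted carbon at unsubstituted carbon path, 2.7 kcal/mol, are about the same.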